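Student: If I carry this one saddle point to other levels of theory, what happens to the barrier at each of them?

Tutor: Begin with the drawn reaction, `F/[CH:3]=[CH:9]/[CH:4]=[CH2:2].C1CC([CH:5]=[O:8])C1>>F[C@@H:3]1[CH:9]=[CH:4][CH2:2][C@H:5](C2CCC2)[O:8]1`. On the left, C3 carries the fluorine and is doubly bonded to C9, while C2 is a methylene end, doubly bonded to C4. In the other molecule, C5 carries a cyclobutyl group and a hydrogen, and is doubly bonded to O8. Two bonds form, C2-C5 and C3-O8, which closes a six-membered ring containing oxygen in the product. C4-C9 rises to a double bond, while C2-C4, C9-C3 and C5-O8 each drop to a single bond.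

The step drawn here, read from left to right, is a hetero-Diels-Alder reaction of a diene with a heterodienophile.

At the saddle point the reacting atoms form a ring of six atoms, and its shape is endo, with cyclobutyl as the reference group. That saddle point and the minima on both sides were optimised at B3LYP-D3(BJ)/def2-SVP. Every other level is a single point on those geometries. Two questions are open now. In which direction does each level shift the barrier, and by how much? And what value does the barrier take at each level?

Before any energy, one convention: unless the sentence names something else, read every energy as electronic energy at B3LYP-D3(BJ)/def2-SVP in the gas phase and every barrier as measured from the separated molecules.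

Take the shifts before the barriers, one level at a time. To begin, from B3LYP-D3(BJ)/def2-SVP to B3LYP/6-31G(d)//B3LYP-D3(BJ)/def2-SVP the barrier, counted from the separated molecules, rises by 7.6 kcal/mol; both barriers are in electronic energy in the gas phase. Next, from B3LYP-D3(BJ)/def2-SVP to B3LYP-D3(BJ)/def2-TZVP//B3LYP-D3(BJ)/def2-SVP the barrier, counted from the separated molecules, rises by 4.0 kcal/mol; both barriers are in electronic energy in the gas phase. The third step brings in another functional name: from B3LYP-D3(BJ)/def2-SVP to PBE0-D3(BJ)/def2-TZVP//B3LYP-D3(BJ)/def2-SVP the barrier, counted from the separated molecules, moves by 0.5 kcal/mol: the two values count as about the same; both barriers are in electronic energy in the gas phase. Then, from B3LYP-D3(BJ)/def2-SVP to ωB97M-V/def2-TZVP//B3LYP-D3(BJ)/def2-SVP the barrier, counted from the separated molecules, rises by 4.8 kcal/mol; both barriers are in electronic energy in the gas phase. The last of the five shifts is this: from B3LYP-D3(BJ)/def2-SVP to ωB97X-D/6-311+G(d,p)//B3LYP-D3(BJ)/def2-SVP the barrier, counted from the separated molecules, rises by 5.6 kcal/mol; both barriers are in electronic energy in the gas phase.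

Now for the barriers themselves, level by level. The barrier in electronic energy above the separated molecules in the gas phase, always with the saddle point and the minima on both sides as optimised at B3LYP-D3(BJ)/def2-SVP, comes to 16.8 kcal/mol at B3LYP-D3(BJ)/def2-SVP, 24.4 kcal/mol at B3LYP/6-31G(d), 20.8 kcal/mol at B3LYP-D3(BJ)/def2-TZVP, 17.3 kcal/mol at PBE0-D3(BJ)/def2-TZVP, 21.6 kcal/mol at ωB97M-V/def2-TZVP and 22.4 kcal/mol at ωB97X-D/6-311+G(d,p).

The two sides of the step can be set against each other as well, in the same order of levels. The geometry's own level comes with a -34.9 kcal/mol reaction energy between the separate, relaxed molecules of the two sides, in electronic energy at B3LYP-D3(BJ)/def2-SVP in the gas phase. The first single point shows a -27.4 kcal/mol reaction energy between the separate, relaxed molecules of the two sides, in electronic energy at B3LYP/6-31G(d)//B3LYP-D3(BJ)/def2-SVP in the gas phase. The second carries a -27.1 kcal/mol reaction energy between the separate, relaxed molecules of the two sides, in electronic energy at B3LYP-D3(BJ)/def2-TZVP//B3LYP-D3(BJ)/def2-SVP in the gas phase. The third has a -36.9 kcal/mol reaction energy between the separate, relaxed molecules of the two sides, in electronic energy at PBE0-D3(BJ)/def2-TZVP//B3LYP-D3(BJ)/def2-SVP in the gas phase. Then comes a -35.9 kcal/mol reaction energy between the separate, relaxed molecules of the two sides, in electronic energy at ωB97M-V/def2-TZVP//B3LYP-D3(BJ)/def2-SVP in the gas phase. The list closes with a -34.6 kcal/mol reaction energy between the separate, relaxed molecules of the two sides, in electronic energy at ωB97X-D/6-311+G(d,p)//B3LYP-D3(BJ)/def2-SVP in the gas phase.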